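`C/[N+:6]([CH2-:3])=[CH:5]/C.CCOC(=O)C[C:8]#[CH:4]`

Five atoms make up the ring in which the bonds change: C3, N6 and C5 of `C/[N+:6]([CH2-:3])=[CH:5]/C`, and C4 and C8 of `CCOC(=O)C[C:8]#[CH:4]`. Of the three atoms in the opening molecule, N6 carries a methyl group and a formal positive charge. C3 is a methylene end with a formal negative charge, and C5 carries a methyl group and a hydrogen and is joined to N6 by a double bond. On the other molecule, C4 is the terminal carbon of a triple bond and holds a hydrogen, while C8 holds the chain ending in the ethyl ester group.

Which end meets which carbon? C3 and C5 are the two ends of the one unit, C4 and C8 the two ends of the triple bond, and there are two ways to pair them. In `C/[N+:6]([CH2-:3])=[CH:5]/C.CCOC(=O)C[C:8]#[CH:4]>>CCOC(=O)C[C:8]1=[CH:4][CH2:3][N:6](C)[C@H:5]1C`, the substituted carbon at substituted carbon path, the new bonds are C5-C8 and C3-C4. In `C/[N+:6]([CH2-:3])=[CH:5]/C.CCOC(=O)C[C:8]#[CH:4]>>CCOC(=O)C[C:8]1=[CH:4][C@@H:5](C)[N:6](C)[CH2:3]1`, the substituted carbon at unsubstituted carbon path, the new bonds are C5-C4 and C3-C8. Two bonds form on each path. On both, C5-N6 drops to a single bond, and the triple bond between C4 and C8 is drawn double in the product. Each product is a ring of five atoms that contains N6. In one, C5 with its methyl group stands next to C8 with its ester chain; in the other, C4 lies between C5 and C8.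

Three things stay open. How far have the new bonds come at each transition state? What barrier does each path have? Can the calculation tell the two paths apart?

Start with the substituted carbon at substituted carbon path. Which of its two new bonds is the shorter at the saddle point? C3-C4 at the transition state of the substituted carbon at substituted carbon path, 2.47 Å, is shorter than C5-C8, 2.53 Å.

Lengths leave a further question open, and bond orders answer it. Bond orders are Wiberg bond orders in the IAO basis, at B3LYP-D3(BJ)/def2-SVP. How far has each new bond come on this path? At the transition state of the substituted carbon at substituted carbon path, C3-C4 and C5-C8 are about equally far along.

Now the substituted carbon at unsubstituted carbon path, with its atoms paired the other way round. What do its two new bonds look like at the saddle point? C3-C8 at the transition state of the substituted carbon at unsubstituted carbon path, 2.52 Å, is longer than C5-C4, 2.46 Å. And their progress? At the transition state of the substituted carbon at unsubstituted carbon path, C5-C4 and C3-C8 are about equally far along.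

Next come the energies, with one convention for all of them: unless the sentence names something else, read every energy as electronic energy at ωB97M-V/def2-TZVP on geometries from B3LYP-D3(BJ)/def2-SVP in the gas phase and every barrier as measured from the separated molecules. Both paths start from the same two molecules. In the calculation, the barrier in electronic energy above the separated molecules at ωB97M-V/def2-TZVP//B3LYP-D3(BJ)/def2-SVP in the gas phase on the substituted carbon at unsubstituted carbon path, -0.2 kcal/mol, and that on the substituted carbon at substituted carbon path, -0.4 kcal/mol, are about the same.

How wide is the gap between them? The barrier in electronic energy above the separated molecules at ωB97M-V/def2-TZVP//B3LYP-D3(BJ)/def2-SVP in the gas phase of the substituted carbon at substituted carbon path and that of the substituted carbon at unsubstituted carbon path lie 0.2 kcal/mol apart, which counts as about the same.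

Can one path be named on these numbers? The substituted carbon at substituted carbon path and the substituted carbon at unsubstituted carbon path lie too close to name a winner.

How do the two saddle points compare when set side by side? The two paths are about the same in the mean share of their change in bond order that the two forming bonds have made and the synchronicity, all at the transition state. And where does each stand along its own path? Here the computed structures give a common answer: the transition state is early in both paths.

What do the two rings come to, set against the molecules they are made from? The computed energies of the products give this comparison: the reaction energy in electronic energy between the separate, relaxed molecules of the two sides at ωB97M-V/def2-TZVP//B3LYP-D3(BJ)/def2-SVP in the gas phase on the substituted carbon at unsubstituted carbon path, -87.1 kcal/mol, and that on the substituted carbon at substituted carbon path, -87.8 kcal/mol, are about the same.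

The same two saddle points also carry a second pair of barriers. The barrier in electronic energy above the separated molecules at B3LYP-D3(BJ)/def2-SVP in the gas phase on the substituted carbon at unsubstituted carbon path, -3.1 kcal/mol, and that on the substituted carbon at substituted carbon path, -3.6 kcal/mol, are about the same.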